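Two hydrogen atoms sit on the methylene end of `O=[C:5]=[CH2:9]`, and a methyl group and a chlorine atom sit on the substituted end of `C[C:6](Cl)=[C:4]=O`. The reaction as drawn is `O=[C:5]=[CH2:9].C[C:6](Cl)=[C:4]=O>>C[C@:6]1(Cl)[C:5](=O)[CH2:9][C:4]1=O`. As drawn, from left to right, this step is a [2+2] cycloaddition of two ketenes to a cyclobutane-1,3-dione. In `[CH2:9]=[C:5]=O`, the methylene carbon C9 is doubly bonded to C5, and C5 is doubly bonded to its oxygen atom. In `C[C:6](Cl)=[C:4]=O`, C6 carries the methyl group and the chlorine atom and is doubly bonded to C4, and C4 is doubly bonded to its oxygen atom. C4 and C5 are therefore the central carbons of their molecules, each flanked by two double bonds and bearing no other group, while C6 and C9 are the outer carbons. Two bonds form, and each joins an outer carbon of one molecule to the central carbon of the other: C9-C4 is one new bond, and C5-C6 is the other new bond. The two central carbons stay unbonded to each other, and so do the two outer carbons. C9-C5 drops to a single bond, and C6-C4 drops to a single bond. The drawn structures show no bond breaking, and the carbon-oxygen double bonds at C4 and C5 appear on both sides of the arrow. The product `C[C:6]1(Cl)[C:5](=O)[CH2:9][C:4]1=O` holds a new ring of four carbon atoms, with carbonyl groups at C4 and C5, a methylene group at C9, and both the methyl group and the chlorine atom at C6. Counted from the separated molecules: electronic energies, gas phase, geometries from B3LYP-D3(BJ)/def2-SVP throughout. At M06-2X/def2-TZVP this step's barrier is 13.5 kcal/mol, at ωB97M-V/def2-TZVP 12.6 kcal/mol: a move by -0.9 kcal/mol. That move has a median of -0.4 kcal/mol in its class (99 steps computed alike) and runs from -1.3 kcal/mol to +0.2 kcal/mol in eight of ten: this step lies inside that span. The class's median move, -0.4 kcal/mol, is small: what counts on a next step of this class computed alike is the allowance: the barrier at M06-2X/def2-TZVP with the median added came within 0.9 kcal/mol of the barrier at ωB97M-V/def2-TZVP in eight of ten or more of these steps. For this step the sum is 13.1 kcal/mol and the barrier at ωB97M-V/def2-TZVP 12.6 kcal/mol: 0.5 kcal/mol apart, within the allowance; taken as it is, the barrier at M06-2X/def2-TZVP misses that at ωB97M-V/def2-TZVP by 0.9 kcal/mol; this step is one of the 99 steps counted.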